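In `C[C:1]1=[C:8](c2cccc(F)c2)[C@@H:7]2CC[C@H:2]1[C:9]2=[O:5]>>C[C:1]1=[CH:2]CC[CH:7]=[C:8]1c1cccc(F)c1.[C-:9]#[O+:5]` the bonds to break are C7-C9 and C2-C9. No bond forms between atoms that were apart. C9 leaves with O5 as carbon monoxide, and C9-O5 rises from a double to a triple bond. In the ring that stays, C8-C1 drops to a single bond. C7-C8 gains double-bond character, and C1-C2 does too. What remains is `CC1=CCCC=C1c1cccc(F)c1`, a diene on a six-membered ring. That is the skeleton of the step, and I commit to it.

Now the one change. The group on C8 is swapped and everything else stays. The 3-fluorophenyl member is `C[C:1]1=[C:8](c2cccc(F)c2)[C@@H:7]2CC[C@H:2]1[C:9]2=[O:5]`. The isopropoxy member is `C[C:1]1=[C:8](OC(C)C)[C@@H:7]2CC[C@H:2]1[C:9]2=[O:5]`. C8 is an end of neither breaking bond. It stands next to C7, which loses C7-C9. C1 stands between C8 and C2, and the methyl group on C1 is the same in both members.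

I write down what is open. What does the swap do to the barrier? Does C7-C9, on the atom beside the group, come apart differently in the two members? Does C2-C9 respond as well? Where does the step end in each case?

The barrier comes first, and I need energies for it. What follows is electronic energy at ωB97M-V/def2-TZVP on geometries from B3LYP-D3(BJ)/def2-SVP in the gas phase, with each barrier counted from the reactant at its lowest located minimum, wherever nothing else is named. I set the two members side by side: from the 3-fluorophenyl member to the isopropoxy member the barrier in electronic energy above the reactant at its lowest located minimum at ωB97M-V/def2-TZVP//B3LYP-D3(BJ)/def2-SVP in the gas phase goes down by 1.1 kcal/mol, from 39.3 kcal/mol to 38.2 kcal/mol.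

Next I go to the saddle point of each member. Before I speak of how far any bond has come, I fix my terms: the bond orders are of Wiberg's kind, in the IAO basis, at B3LYP-D3(BJ)/def2-SVP. Where does each saddle point sit on its path? The transition state is central in both members.

I take C7-C9, then C2-C9, then how evenly the two bonds change. The two members are about the same in the mean share of their change in bond order that the two breaking bonds have made, the share of its change in bond order that C7-C9 has made, the share of its change in bond order that C2-C9 has made and the synchronicity, all at the transition state.

Now I look inside the isopropoxy member and ask how its two breaking bonds stand to each other. At the transition state of the isopropoxy member, C2-C9 and C7-C9 are about equally far along.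

Then the end of the step, with the diene and carbon monoxide apart. The reaction energy in electronic energy between the separate, relaxed molecules of the two sides at ωB97M-V/def2-TZVP//B3LYP-D3(BJ)/def2-SVP in the gas phase for the 3-fluorophenyl member, 10.1 kcal/mol, is higher than that for the isopropoxy member, 6.9 kcal/mol.

I close with the two barriers again, from the method that made the geometries: the barrier in electronic energy above the reactant at its lowest located minimum at B3LYP-D3(BJ)/def2-SVP in the gas phase for the 3-fluorophenyl member, 36.5 kcal/mol, is higher than that for the isopropoxy member, 34.2 kcal/mol.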